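Which bonds between the labelled atoms have to be made and broken in `COC(=O)c1cccc(-[n:3]2[n:9][c:8](C)[o:2][c:6]2=O)c1>>COC(=O)c1cccc([N-:3][N+:9]#[C:8]C)c1.O=[C:6]=[O:2]`, and what stands at those atoms on each side?

The step drawn here, read from left to right, is a loss of carbon dioxide from a 1,3,4-oxadiazol-2(3H)-one to a nitrile imine.

C8-O2 and N3-C6 are the two bonds that break, and no bond forms between atoms that are apart on the reactant side. C6-O2 rises to a double bond. C8-N9, drawn as a double bond in the ring of the reactant, is drawn as a triple bond on the product side.

The reactant is a single molecule with no formal charges, built around a five-membered ring. Its ring atoms run N3, N9, C8, O2, C6 and back to N3. C8 bears a methyl group. C6 bears an exocyclic carbonyl oxygen, which gives it N3, O2 and that oxygen as partners. N3 bears a benzene ring, and this benzene ring carries a methyl ester group meta to N3.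

The product side holds two molecules. One is the nitrile imine, an open chain of N3, N9 and C8. Its N3 carries a formal negative charge and has the benzene ring carbon and N9 as its partners. Its N9 carries a formal positive charge and stands between N3 and C8. C8 ends the chain, with N9 and the methyl carbon as its partners. The other molecule is carbon dioxide, in which C6 stands doubly bonded to O2 and to the former carbonyl oxygen.

Only the level of the energy changes: the geometries are those of B3LYP-D3(BJ)/def2-SVP; the energies are electronic, in the gas phase; each reaction energy is taken between the separate, relaxed molecules of the two sides. For this step the calculation gives a reaction energy of 43.8 kcal/mol at B3LYP-D3(BJ)/def2-SVP and of 36.7 kcal/mol at B3LYP-D3(BJ)/def2-TZVP; the shift is -7.1 kcal/mol. Over 111 counted steps of this class, shifts run from -7.9 kcal/mol to -6.9 kcal/mol in eight cases of ten, with a median of -7.5 kcal/mol; this step, one of those counted, lies inside that span. As to a further step of the class, the class's rule gives its reaction energy at B3LYP-D3(BJ)/def2-TZVP as the one at B3LYP-D3(BJ)/def2-SVP less 7.5 kcal/mol, allowing 0.6 kcal/mol, as far as that span reaches from the median; what the margin covers is the shift's spread among the counted steps, not the error of either level. Applied to this step, the rule turns 43.8 kcal/mol into 36.3 kcal/mol (less 7.5 kcal/mol), where B3LYP-D3(BJ)/def2-TZVP gives 36.7 kcal/mol; the difference, 0.4 kcal/mol, is inside the margin.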